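On seeing `C[C@@H]1CCC[C@H]1[N:4]1C[C@H](CC1)NC(=O)c1ccc(cc1)Cl.C[CH2:6][Br:9]>>C[C@@H]1CCC[C@H]1[N@+:4]1([CH2:6]C)CC[C@H](NC(=O)c2ccc(Cl)cc2)C1.[Br-:9]`, the forecaster thought that two neutral partners would become a cation and a bromide anion. The step is a halide displacement at carbon by a tertiary amine. The forecaster reasoned that this separation of charge would have to be paid for in the barrier.

What surrounds the attacking atom? As drawn, N4 bears three carbons and stands in a five-membered ring, and one of those carbons belongs to a cyclopentane ring that also carries a methyl group. C6 bears Br9, two hydrogens and a methyl group. The forecaster expected the cyclopentyl group to press against the incoming ethyl group. It reasoned that the methyl group on C6 would add further cost.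

What might pay some of that back? The forecaster thought that the hydrogen on the amide nitrogen might reach toward the departing bromine. It judged that this gain would be small.

And the two changing bonds? The forecaster expected C6-Br9 to be strongly stretched at the transition state. It reasoned that N4-C6 would be clearly longer there than in the product because the groups around N4 should hold the nitrogen back.

Each of these claims needs a number before it can be weighed. Energies and structures are those of OrbMol v2, which is a neural network potential. Numbers mean gas-phase free energy (298 K and 1 atm, low modes after Grimme), counted from the two partners' complex, unless noted.

What distance separates C6 from Br9? The reactant has C6-Br9 measuring 1.96 Å in the path's first minimum, and the saddle point shows C6-Br9 of length 2.53 Å at the transition state. The guess of 2.50 Å for C6-Br9 is 0.03 Å shorter than the calculated value.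

Next, how far apart are N4 and C6? The product has an N4-C6 distance of 1.51 Å at the product end, and the saddle point shows N4-C6 of length 2.06 Å at the transition state. The guess of 2.03 Å for N4-C6 is 0.03 Å shorter than the calculated value.

Distances alone leave open how much bonding each of the two bonds carries. GFN2-xTB provided the Wiberg bond orders and the charges. The saddle point carries a bond order of 0.31 for N4-C6 in the transition state beside a bond order of 0.55 for C6-Br9.

The last question is the height of the climb. The computation returns a 30.8 kcal/mol barrier. The blind forecast of 26.0 kcal/mol for the barrier lies 4.8 kcal/mol under the calculated value. The path was traced from a single starting conformer. The potential stands in for ωB97M-V in def2-TZVPD.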